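Let us read the changing bonds off the drawing: `C=[C:2]=[N:4]C.C[CH2:7][CH3:6]>>C[CH:7]=[CH2:6].C=[CH:2][NH:4]C`. We have a ketenimine with a methyl group on nitrogen, and propane beside it. Two hydrogens on neighbouring carbons of propane cross over to the carbon-nitrogen double bond. H7-C2 forms and H6-N4 forms, while C7-H7 breaks and C6-H6 breaks. The products are propene and an enamine. At the transition state the reacting atoms form a ring of six atoms. One point about the complex of ketenimine and propane: at either end of the path the molecules lie side by side in one complex.

In the order reactant end of the path, transition state, product end, the bonds that change have these Wiberg orders (IAO basis, at B3LYP-D3(BJ)/def2-SVP): H7-C2 0.00, 0.53, 0.94; H6-N4 0.01, 0.36, 0.89; C7-H7 0.95, 0.40, 0.00; C6-H6 0.96, 0.56, 0.01; C7-C6 1.03, 1.29, 1.95; N4-C2 2.06, 1.49, 1.18.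

C7-H7 is the bond from the middle carbon of propane to its departing hydrogen, and H6-N4 is the new bond to the nitrogen that carries the methyl group. For these four bonds to hydrogen the calculation finds that among the bonds that form or break the one furthest along at the transition state is C7-H7, which breaks, at 58% of its change in bond order; the one least far along is H6-N4, which forms, at 40%.

H6-N4 makes up 32% of the stretching of the four forming and breaking bonds in the transition state's imaginary mode (1385i cm-1): the largest share.

In e, and once more in the order reactant end of the path, transition state, product end, the named atoms bear these IAO charges, at B3LYP-D3(BJ)/def2-SVP: H7 0.12, 0.11, 0.13; C7 -0.21, -0.10, -0.10; C6 -0.38, -0.39, -0.31; H6 0.13, 0.18, 0.25; N4 -0.23, -0.29, -0.32; C2 0.20, 0.06, -0.02.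

C2 is the central carbon of the ketenimine, held between the terminal methylene group and the nitrogen N4. On this side of the ring, among the named atoms C2 has become more negative by 0.14 e on the way to the transition state, more than any other. C7 is the secondary carbon of propane, with a methyl group on one side and C6 on the other. On the propane side, among the named atoms C7 has become more positive by 0.11 e on the way to the transition state, more than any other.

Reactant end of the path, transition state, product end: in that order, the sum of the Wiberg orders of the changing bonds that end at one atom: C2 (H7-C2 and N4-C2): 2.06, 2.02, 2.12, the transition state's neither the lowest nor the highest of the three by as much as 0.10; C7 (C7-H7 and C7-C6): 1.98, 1.69, 1.95, the transition state's the lowest of the three.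

For this double transfer of H6 and H7 we get a barrier of 54.0 kcal/mol in electronic energy above the separated molecules at ωB97M-V/def2-TZVP//B3LYP-D3(BJ)/def2-SVP in the gas phase.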